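Bonds to account for in `CC(=O)Oc1cccc[c:9]1[O:3]/[C:2](C)=[N:7]/C>>CC(=O)Oc1cccc[c:9]1[N:7](C)[C:2](C)=[O:3]`: C9-N7 forms and C9-O3 breaks. So the ring carbon C9 trades O3 for N7. Around that exchange, O3-C2 rises to a double bond and C2-N7 drops to a single bond. C2 ends up as the carbonyl carbon of an amide with its methyl group still on it, and N7 keeps its own methyl group. The acetate group on the neighbouring ring carbon stands the same on both sides of the arrow.

The step drawn here, read from left to right, is a Chapman rearrangement.

The saddle point and the minima on both sides were optimised at B3LYP-D3(BJ)/def2-SVP in gas phase. Every other level in these notes is a single point on those structures. Open questions for later me: how high is this saddle point, and how far does that number differ from one level to the next? Which way does each level shift it?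

Barriers are counted from the reactant at its lowest located minimum; unless something else is named they are given in electronic energy, in the gas phase, at B3LYP-D3(BJ)/def2-SVP.

Shifts go down on the page before barriers, with the geometry's own level as reference. The first level to look at keeps the functional and changes the basis set. Going from B3LYP-D3(BJ)/def2-SVP to B3LYP-D3(BJ)/def2-TZVP//B3LYP-D3(BJ)/def2-SVP, in electronic energy in the gas phase, moves the barrier, counted from the reactant at its lowest located minimum, by 0.2 kcal/mol, which counts as about the same. Then comes a second functional, on two basis sets. Going from B3LYP-D3(BJ)/def2-SVP to ωB97X-D/def2-SVP//B3LYP-D3(BJ)/def2-SVP, in electronic energy in the gas phase, moves the barrier, counted from the reactant at its lowest located minimum, by 0.3 kcal/mol, which counts as about the same. Going from B3LYP-D3(BJ)/def2-SVP to ωB97X-D/def2-TZVP//B3LYP-D3(BJ)/def2-SVP, in electronic energy in the gas phase, moves the barrier, counted from the reactant at its lowest located minimum, by 0.4 kcal/mol, which counts as about the same. Two more functionals remain, each on one basis set. Going from B3LYP-D3(BJ)/def2-SVP to PBE0-D3(BJ)/def2-TZVP//B3LYP-D3(BJ)/def2-SVP, in electronic energy in the gas phase, lowers the barrier, counted from the reactant at its lowest located minimum, by 2.1 kcal/mol. Going from B3LYP-D3(BJ)/def2-SVP to ωB97M-V/def2-TZVP//B3LYP-D3(BJ)/def2-SVP, in electronic energy in the gas phase, moves the barrier, counted from the reactant at its lowest located minimum, by 0.3 kcal/mol, which counts as about the same.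

Now the barriers themselves, in the same order of levels. The reference is a barrier in electronic energy above the reactant at its lowest located minimum at B3LYP-D3(BJ)/def2-SVP in the gas phase that comes to 39.7 kcal/mol. With the basis set changed, the calculation has a barrier in electronic energy above the reactant at its lowest located minimum at B3LYP-D3(BJ)/def2-TZVP//B3LYP-D3(BJ)/def2-SVP in the gas phase that comes to 39.5 kcal/mol. The second functional gives a barrier in electronic energy above the reactant at its lowest located minimum at ωB97X-D/def2-SVP//B3LYP-D3(BJ)/def2-SVP in the gas phase that comes to 40.0 kcal/mol. On its other basis set there is a barrier in electronic energy above the reactant at its lowest located minimum at ωB97X-D/def2-TZVP//B3LYP-D3(BJ)/def2-SVP in the gas phase that comes to 40.1 kcal/mol. Of the two remaining levels, the first has a barrier in electronic energy above the reactant at its lowest located minimum at PBE0-D3(BJ)/def2-TZVP//B3LYP-D3(BJ)/def2-SVP in the gas phase that comes to 37.6 kcal/mol. The other one has a barrier in electronic energy above the reactant at its lowest located minimum at ωB97M-V/def2-TZVP//B3LYP-D3(BJ)/def2-SVP in the gas phase that comes to 40.0 kcal/mol.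

What separates the two ends of the step, counted over the same levels? The reference comes with a reaction energy of -23.6 kcal/mol in electronic energy between the separate, relaxed molecules of the two sides at B3LYP-D3(BJ)/def2-SVP in the gas phase, and the changed basis set comes with a reaction energy of -21.8 kcal/mol in electronic energy between the separate, relaxed molecules of the two sides at B3LYP-D3(BJ)/def2-TZVP//B3LYP-D3(BJ)/def2-SVP in the gas phase. The second functional brings a reaction energy of -24.9 kcal/mol in electronic energy between the separate, relaxed molecules of the two sides at ωB97X-D/def2-SVP//B3LYP-D3(BJ)/def2-SVP in the gas phase on one basis set and a reaction energy of -22.6 kcal/mol in electronic energy between the separate, relaxed molecules of the two sides at ωB97X-D/def2-TZVP//B3LYP-D3(BJ)/def2-SVP in the gas phase on the other. The remaining two levels bring a reaction energy of -22.2 kcal/mol in electronic energy between the separate, relaxed molecules of the two sides at PBE0-D3(BJ)/def2-TZVP//B3LYP-D3(BJ)/def2-SVP in the gas phase and a reaction energy of -21.6 kcal/mol in electronic energy between the separate, relaxed molecules of the two sides at ωB97M-V/def2-TZVP//B3LYP-D3(BJ)/def2-SVP in the gas phase.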